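This case pairs the dipole `[CH2:2]=[NH+:5][CH2-:1]` with the alkene `COC(=O)O[CH:4]=[C:3](C)C`. In the dipole, C1 and C2 are methylene ends, each bonded to N5. N5 bears one hydrogen and the formal positive charge, and C1 is drawn with the formal negative charge. No other group stands on the three atoms of the dipole. In the alkene, C4 bears one hydrogen and the oxygen of a methoxycarbonyloxy group, and C3 bears two methyl groups. The reaction as drawn is `[CH2:2]=[NH+:5][CH2-:1].COC(=O)O[CH:4]=[C:3](C)C>>COC(=O)O[C@@H:4]1[CH2:2][NH:5][CH2:1][C:3]1(C)C`. Two bonds form, C2-C4 and C1-C3. C2-N5 drops to a single bond, and C4-C3 drops to a single bond. The product `COC(=O)O[C@@H:4]1[CH2:2][NH:5][CH2:1][C:3]1(C)C` is a saturated ring of five atoms, one nitrogen and four carbons, which keeps the methoxycarbonyloxy group on C4 and both methyl groups on C3.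

Both paths form these same two bonds and lead to the same product as drawn, so the fork lies in the orientation alone. The reference group is the methoxycarbonyloxy group. The path is called endo when that group stands on the side of the dipole's middle atom, N5, and exo when it stands on the other side. At the transition state of each path, the reacting atoms form a ring of five atoms.

From these structures, the forecaster reasoned that the endo shape would bring the carbonyl oxygen of the carbonate into contact with the charged nitrogen and its hydrogen. The forecaster judged that this attraction would be strong and would pull the endo transition state down. The forecaster thought that the hydrogens on C1 and C2 would impose almost no penalty on the endo shape. The exo shape would forgo that contact and would gain only slight relief. Some of the contact should be offset by the cost of arranging the long, flexible carbonate toward the nitrogen. The forecaster expected that the endo path would have the lower barrier, and it guessed a definite gap between the two.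

Here the level is ωB97M-V/def2-TZVP//B3LYP-D3(BJ)/def2-SVP in the gas phase, energies are told in electronic energy and a barrier is measured from the separated molecules, save where something else is named. As to the ordering of the two paths, the blind forecast that the endo path would have the lower barrier does not hold: the barrier in electronic energy above the separated molecules at ωB97M-V/def2-TZVP//B3LYP-D3(BJ)/def2-SVP in the gas phase on the endo path, 4.1 kcal/mol, is higher than that on the exo path, 2.3 kcal/mol. The blind forecast of 1.5 kcal/mol for the gap by which the endo path would lie below the other, both barriers taken in electronic energy above the separated molecules at ωB97M-V/def2-TZVP//B3LYP-D3(BJ)/def2-SVP in the gas phase, came out 3.3 kcal/mol too large.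

Set directly against each other, the barrier in electronic energy above the separated molecules at ωB97M-V/def2-TZVP//B3LYP-D3(BJ)/def2-SVP in the gas phase of the endo path lies 1.8 kcal/mol above that of the exo path. On these two barriers, the exo path is favoured over the endo path, of the paths computed.

What do the two saddle points look like once the new bonds are examined? The charges are IAO charges and the bond orders are of Wiberg's kind, in the IAO basis, at B3LYP-D3(BJ)/def2-SVP. Along the reaction coordinate, the transition state is early in both paths. Bond by bond, at the exo transition state, C1-C3 and C2-C4 are about equally far along, and C2-C4 and C1-C3 are about equally far along at the endo transition state. Placed side by side, the two paths are about the same in the mean share of their change in bond order that the two forming bonds have made, the charge on C2, the charge on C1, the charge on C4, the charge on C3 and the synchronicity, all at the transition state.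

The two paths also share their end point as drawn, the ring product with its carbonate on C4. For the overall step, the reaction energy in electronic energy between the separate, relaxed molecules of the two sides at ωB97M-V/def2-TZVP//B3LYP-D3(BJ)/def2-SVP in the gas phase on the exo path, -73.1 kcal/mol, and that on the endo path, -73.1 kcal/mol, are about the same. One further pair of barriers comes from the method that supplied the geometries. Read with those energies, the barrier in electronic energy above the separated molecules at B3LYP-D3(BJ)/def2-SVP in the gas phase on the exo path, 0.0 kcal/mol, and that on the endo path, 0.0 kcal/mol, are about the same.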